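In `C[C:11]1=[CH:3]C=[C:2](C(=O)C(F)(F)F)[CH2:10][CH2:4]1.Cl[C:7]#[CH:9]>>C[c:11]1[cH:3]c[c:2](C(=O)C(F)(F)F)[cH:10][cH:4]1.Cl[CH:7]=[CH2:9]` the bonds to be made are H10-C9 and H4-C7, and the bonds to be broken are H10-C10 and C4-H4. The step drawn here, read from left to right, is a transfer of two hydrogens from a cyclohexadiene to an alkyne, drawn as one step. The cyclohexadiene is a six-membered carbon ring with two double bonds in conjugation, and the alkyne is a two-carbon chain with a chlorine at one end and a hydrogen at the other. In the ring, C10 and C4 are neighbouring methylene carbons, each with two hydrogens, and H10 and H4 are one hydrogen from each. C10 is joined to C2, which carries the trifluoroacetyl group and is double-bonded to an unlabelled ring carbon. C4 is joined to C11, which carries a methyl group and is double-bonded to C3. On the alkyne, C7 bears the chlorine and C9 bears its hydrogen, with the triple bond C9-C7 between them. New in the products are a benzene ring and a chloroalkene. In the benzene ring, C10 and C4 each bear one hydrogen, and C10-C4, C10-C2 and C4-C11 gain double-bond character, with the methyl and trifluoroacetyl groups para to each other. In the chloroalkene, C9-C7 is a double bond, C7 bears chlorine and the former H4, and C9 bears two hydrogens, one of them the former H10. Barriers from the separated molecules, in electronic energy, in the gas phase, on geometries optimised at B3LYP-D3(BJ)/def2-SVP. From B3LYP-D3(BJ)/def2-SVP to ωB97M-V/def2-TZVP this step's barrier goes from 21.3 kcal/mol to 32.3 kcal/mol: by +11.0 kcal/mol. The moves of 46 steps computed alike in its class have the median +11.0 kcal/mol; between +10.8 kcal/mol and +11.4 kcal/mol fall eight of ten moves: this step lies inside that span. Take what B3LYP-D3(BJ)/def2-SVP gives for the barrier of a next step computed alike, add the class's median, and the result estimates the ωB97M-V/def2-TZVP barrier within an allowance of 0.4 kcal/mol: of the steps counted, eight of ten or more bear that out. By themselves this step's two barriers differ by 11.0 kcal/mol; adding the median gives 32.3 kcal/mol and leaves 0.0 kcal/mol: within the allowance. None of the 46 steps counted is this step.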